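`[Rh+2:2]<-1<-2<-3<-4(<-[cH-]5[cH]1[cH]4[cH]2[cH]53)([O:5]C(C(C)(C)C)=[O:4])<-[n:6]1c(-c2nc(C)s[cH:3]2)ncc(c1O)C(NC(C)(C)c1ccccc1)=O>>[Rh+2:2]<-1<-2<-3<-45(<-[n:6]6c(ncc(c6O)C(=O)NC(C)(c6ccccc6)C)-c6[c:3]5sc(n6)C)(<-[O:5]=C(C(C)(C)C)[OH:4])<-[cH]5[cH-]1[cH]4[cH]3[cH]25` We start at the phenyl end of the ligand, where a carbon with methyl groups carries the phenyl and sits on the amide nitrogen. We follow the amide carbonyl onto a pyrimidine ring, where a hydroxyl sits on the carbon beside N6. On the far side of N6 the ring carries a thiazole with a methyl group, and its C3, next to sulfur, holds H3, while N6 itself leads us to Rh2. Both geometries and energies were taken from OrbMol v2, which is a neural network potential. Arrows in the drawing mark atoms through which ligands lend electrons to the metal, and arrows from neighbouring carbons stand for one side-on hold. The ligands of Rh2 at the start include cyclopentadienyl and pivalate, with O5 on the metal and O4 free on the pivalate. In the drawing Rh2-C3 and H3-O4 form while C3-H3 breaks. The step is a carbon-hydrogen cleavage at rhodium in which a bound carboxylate takes the hydrogen. The complex bears one positive charge overall, and no counterion was included. In the end structure we trace one metal ring through Rh2, C3, the carbons joining the heterocycles, and N6.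

How near does C3 sit to the metal before H3 moves? At the start C3 touches Rh2, though the drawing shows no bond. Rh2-C3 moves from 2.41 Å through 2.20 Å in the transition state to 2.02 Å. How far has H3 travelled from C3 towards O4 at the saddle? C3-H3 is 1.08 Å in the first minimum and 1.25 Å at the saddle. At the transition state H3-O4 is 1.39 Å, in the second minimum 0.98 Å. Does H3 cross along a line? The angle C3-H3-O4 is 171° at the saddle point. Does the pivalate keep its hold on the metal through O5 while O4 takes H3? At the transition state Rh2-O5 reads 2.06 Å; it is 2.03 Å in the first minimum and 2.14 Å in the second minimum. What angles frame the new bond at the metal? The angle O5-Rh2-C3 measures 96° in the transition structure, and the angle N6-Rh2-C3 passes from 78° at the transition state to 77° in the second minimum.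

What does the climb cost us? Opening the carboxylate chelate comes before this step and is not in the barrier. OrbMol v2 was fitted to ωB97M-V/def2-TZVPD; a small network taught at this level on like steps corrected its electronic energies. The electronic energies hold no zero-point energy, while a hydrogen moves in this step. Gas-phase electronic energy is meant, measured from the first minimum. We climb to a saddle point 5.0 kcal/mol above the start. The barrier is that of one initial conformer. The end lies 15.4 kcal/mol below the start, and from there we read a barrier that comes to 20.4 kcal/mol for the way back.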